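`CC(C)c1c[c:8]([O:5][CH2:4][CH:3]=[CH2:6])[cH:1][cH:7][cH:10]1`

The benzene ring of the reactant carries two groups. C8 bears O5, and O5 leads through the methylene carbon C4 to C3 and on to the alkene end C6: an allyl group on oxygen. C1, the ring carbon beside C8, carries a hydrogen, as do C7 and C10. The isopropyl group stands on the ring carbon bonded to C10, and that carbon is bonded to neither C1 nor C8.

The step as drawn is `CC(C)c1c[c:8]([O:5][CH2:4][CH:3]=[CH2:6])[cH:1][cH:7][cH:10]1>>CC(C)C1=C[C:8](=[O:5])[C@H:1]([CH2:6][CH:3]=[CH2:4])[CH:7]=[CH:10]1`.

Reading the two sides against each other, C1-C6 forms and O5-C4 breaks. C8-O5 rises to a double bond, and so does C4-C3, while C3-C6 drops to a single bond. In the ring, C1-C8 and C1-C7 each drop to a single bond, and C7-C10 rises to a double bond. C1 now holds its hydrogen and the allyl group, bound through C6.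

The step drawn here, read from left to right, is a Claisen-type [3,3]-sigmatropic rearrangement of an allyl vinyl or allyl aryl ether, sulfide or amine.

The calculation locates the saddle point and the minima on both sides at B3LYP-D3(BJ)/def2-SVP in the gas phase, and every other level is a single point on those geometries. At the saddle point, six of the eight labelled atoms form a ring in the shape of a boat, and a bond that changes lies outside it. How high is that saddle point above the reactant, and what does each of the other levels do to the number?

What follows is electronic energy at B3LYP-D3(BJ)/def2-SVP in the gas phase, with each barrier counted from the reactant at its lowest located minimum, wherever nothing else is named.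

Take the shifts one level at a time. In electronic energy in the gas phase, the change from B3LYP-D3(BJ)/def2-SVP to B3LYP/6-31G(d)//B3LYP-D3(BJ)/def2-SVP raises the barrier, counted from the reactant at its lowest located minimum, by 1.4 kcal/mol. For the dispersion term alone, at B3LYP-D3(BJ)/def2-SVP, in electronic energy, the D3(BJ) dispersion term lowers the barrier, counted from the reactant at its lowest located minimum, by 3.0 kcal/mol. With the basis set changed, in electronic energy in the gas phase, the change from B3LYP-D3(BJ)/def2-SVP to B3LYP-D3(BJ)/def2-TZVP//B3LYP-D3(BJ)/def2-SVP lowers the barrier, counted from the reactant at its lowest located minimum, by 2.4 kcal/mol. Turning to the two levels with other names, in electronic energy in the gas phase, the change from B3LYP-D3(BJ)/def2-SVP to PBE0-D3(BJ)/def2-TZVP//B3LYP-D3(BJ)/def2-SVP raises the barrier, counted from the reactant at its lowest located minimum, by 1.8 kcal/mol. For the last of them, in electronic energy in the gas phase, the change from B3LYP-D3(BJ)/def2-SVP to ωB97M-V/def2-TZVP//B3LYP-D3(BJ)/def2-SVP raises the barrier, counted from the reactant at its lowest located minimum, by 6.9 kcal/mol.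

What, then, are the barriers themselves? With the saddle point and the minima on both sides kept as optimised at B3LYP-D3(BJ)/def2-SVP, the barrier in electronic energy above the reactant at its lowest located minimum in the gas phase comes to 37.9 kcal/mol at B3LYP-D3(BJ)/def2-SVP, 39.3 kcal/mol at B3LYP/6-31G(d), 40.9 kcal/mol at B3LYP/def2-SVP, 35.5 kcal/mol at B3LYP-D3(BJ)/def2-TZVP, 39.7 kcal/mol at PBE0-D3(BJ)/def2-TZVP and 44.8 kcal/mol at ωB97M-V/def2-TZVP.

Now the product against the reactant: what separates them at each level? The two minima show a reaction energy of 9.2 kcal/mol at B3LYP-D3(BJ)/def2-SVP in the gas phase, in electronic energy, between the reactant and the product, each at its lowest located minimum. Then comes a reaction energy of 9.0 kcal/mol at B3LYP/6-31G(d)//B3LYP-D3(BJ)/def2-SVP in the gas phase, in electronic energy, between the reactant and the product, each at its lowest located minimum. Beside it stands a reaction energy of 9.7 kcal/mol at B3LYP/def2-SVP//B3LYP-D3(BJ)/def2-SVP in the gas phase, in electronic energy, between the reactant and the product, each at its lowest located minimum. The single points go on with a reaction energy of 8.2 kcal/mol at B3LYP-D3(BJ)/def2-TZVP//B3LYP-D3(BJ)/def2-SVP in the gas phase, in electronic energy, between the reactant and the product, each at its lowest located minimum. Next in line is a reaction energy of 8.1 kcal/mol at PBE0-D3(BJ)/def2-TZVP//B3LYP-D3(BJ)/def2-SVP in the gas phase, in electronic energy, between the reactant and the product, each at its lowest located minimum. The last entry is a reaction energy of 7.6 kcal/mol at ωB97M-V/def2-TZVP//B3LYP-D3(BJ)/def2-SVP in the gas phase, in electronic energy, between the reactant and the product, each at its lowest located minimum.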